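`c1ccc([C:8]#[N+:9][S-:3])cc1.COCC[C:6]#[CH:2]>>COCC[c:6]1[c:8](-c2ccccc2)[n:9][s:3][cH:2]1`

`c1ccc([C:8]#[N+:9][S-:3])cc1.COC(=O)CC[C:6]#[CH:2]>>COC(=O)CC[c:6]1[c:8](-c2ccccc2)[n:9][s:3][cH:2]1`

The two reactions shown share their class: either one, taken from left to right as drawn, is a 1,3-dipolar cycloaddition of a nitrile sulfide to an alkyne.

The single change between the two reactions is one group on the alkyne chain: a methoxymethyl group in the methoxymethyl member, a (methoxycarbonyl)methyl group in the (methoxycarbonyl)methyl member. The left-hand side of each reaction holds two molecules. One is the same in both members, a nitrile sulfide in which a phenyl ring sits on C8, C8 is triply bonded to N9 and N9 is bonded to S3, with a positive formal charge on N9 and a negative one on S3. The other is a terminal alkyne with a C6-C2 triple bond: C2 carries the hydrogen, C6 carries the chain. The right-hand side of each reaction is one molecule, built on a five-membered ring of one sulfur, one nitrogen and three carbon atoms. Two bonds form in both members, C8-C6 and S3-C2, and they close that ring. No atoms bonded on the left-hand side are parted on the right-hand side. C8-N9 and C6-C2, triple on the left-hand side, are no longer triple on the right-hand side, where both are ring bonds, and the two formal charges are gone. On the left-hand side the changed group stands on a methylene carbon bonded to C6, so it lies one carbon away from an atom whose bonds change. On the right-hand side the same methylene carbon joins it to the ring at C6, with the phenyl ring on the neighbouring C8 and hydrogen on C2.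

Both reaction energies are defined alike: the difference between the separate, relaxed molecules of the two sides, with the left-hand side subtracted; the four reaction energies are electronic energies, computed for the gas phase; which member has the lower, that is the more negative, reaction energy is said only for differences above 1.0 kcal/mol; the four numbers rest on the structures optimised at B3LYP-D3(BJ)/def2-SVP.

For the reaction energy at B3LYP/def2-SVP the calculation returns -69.0 kcal/mol for the methoxymethyl member and -64.7 kcal/mol for the (methoxycarbonyl)methyl member; the methoxymethyl member's reaction energy is the lower of the two, by 4.3 kcal/mol.

The reaction energies at B3LYP-D3(BJ)/def2-SVP are -78.8 kcal/mol (the methoxymethyl member) and -78.6 kcal/mol (the (methoxycarbonyl)methyl member): too close to call, the difference being 0.2 kcal/mol.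

The difference, the (methoxycarbonyl)methyl member's reaction energy less the methoxymethyl member's, is what a formal exchange would cost or give: the (methoxycarbonyl)methyl member's reaction forwards together with the methoxymethyl member's backwards.

Putting B3LYP-D3(BJ)/def2-SVP in place of B3LYP/def2-SVP shifts the methoxymethyl member's reaction energy by -9.8 kcal/mol and the (methoxycarbonyl)methyl member's by -13.9 kcal/mol: the difference goes from +4.3 kcal/mol to +0.2 kcal/mol, a change of 4.1 kcal/mol.

The count for this class covers 434 pairs built from 325 reactions: a reaction energy shifts by 8.4 kcal/mol in the median, a difference by 0.3 kcal/mol (sizes only); eight in ten differences change by 0.9 kcal/mol at most; for the 262 pairs that can be ranked at B3LYP/def2-SVP, the ranking at B3LYP-D3(BJ)/def2-SVP is the same in 212, reversed in none and too close to call in 50; this pair was itself counted for the class.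

For one more pair from the class, no correction is applied: the difference at B3LYP/def2-SVP is taken over at B3LYP-D3(BJ)/def2-SVP, and eight times out of ten that misses by 0.9 kcal/mol or less; the ranking is kept in 212 of 262 ranked pairs; single reaction energies are shifted at least twice as much, 8.4 kcal/mol against 0.3 kcal/mol in the median; the accuracy of either level is not what these counts test.

This pair's own difference changes by 4.1 kcal/mol between the two settings, outside the rule's 0.9 kcal/mol; the ranking that can be given at B3LYP/def2-SVP, with the methoxymethyl member lower, is too close to call at B3LYP-D3(BJ)/def2-SVP.

How often such an estimate holds was counted on some computed cases of the class; for further cases it may hold less often.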